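The five-membered ring of `CC(=O)OC[C:9]1=[C:6](C)[O:2][C:7](=[O:8])[C:10]1=[O:1]` holds C9, C6, O2, C7 and C10, with a double bond between C9 and C6. C6 bears a methyl group and C9 an acetoxymethyl group; C10 is a ketone carbon with O1, and C7 is a lactone carbonyl carbon with O8, bonded to the ring oxygen O2 and to C10. The step as drawn is `CC(=O)OC[C:9]1=[C:6](C)[O:2][C:7](=[O:8])[C:10]1=[O:1]>>CC(=O)OC[C:9]([C:6](C)=[O:2])=[C:10]=[O:1].[C-:7]#[O+:8]`. The step drawn here, read from left to right, is a loss of carbon monoxide from a furan-2,3-dione to an alpha-oxoketene. Two molecules stand on the product side. The open-chain `CC(=O)OC[C:9]([C:6](C)=[O:2])=[C:10]=[O:1]` is built around C9, which bears the acetoxymethyl group, the acetyl unit of C6 with its methyl group and O2, and the ketene unit of C10 and O1. The diatomic `[C-:7]#[O+:8]` consists of C7 and O8. Two bonds break, O2-C7 and C7-C10, and both are bonds of C7. No new bond joins atoms that are unbonded in the reactant. Among the bonds that remain, O2-C6 rises to a double bond, C10-C9 rises to a double bond, and C9-C6 drops to a single bond. C7-O8, double in the reactant, is drawn triple in the product, with a formal negative charge on C7 and a formal positive charge on O8. Each reaction energy is taken between the separate, relaxed molecules of the two sides; one set of geometries, optimised at B3LYP-D3(BJ)/def2-SVP, serves both levels; all energies are electronic energies in the gas phase. This step's reaction energy is 21.8 kcal/mol at B3LYP-D3(BJ)/def2-SVP and 14.8 kcal/mol at B3LYP-D3(BJ)/def2-TZVP: a shift of -7.0 kcal/mol. Over 350 counted steps of this class, the median shift is -6.6 kcal/mol and eight of ten fall between -7.7 kcal/mol and -6.1 kcal/mol; among those counted, this step lies inside that span. With a further step of this class in hand, its reaction energy at B3LYP-D3(BJ)/def2-SVP less 6.6 kcal/mol stands for the one at B3LYP-D3(BJ)/def2-TZVP, give or take 1.1 kcal/mol, that span's farthest reach from its median; that margin is on the change of level alone. For this step the rule yields 21.8 kcal/mol less 6.6 kcal/mol, that is 15.2 kcal/mol; the calculation at B3LYP-D3(BJ)/def2-TZVP has 14.8 kcal/mol, 0.4 kcal/mol away, inside the margin.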